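The bonds to make and break can be read from the labels of `C[C:9]1=[CH:6][CH2:7][CH:2]=[C:1](c2ccco2)[CH2:8]1>>C[c:9]1[cH:6][cH:7][cH:2][c:1](-c2ccco2)[cH:8]1.[H][H]`. As drawn, from left to right, this step is a loss of dihydrogen from a cyclohexa-1,4-diene to an arene. H7-H8 is the one bond that forms; H7-C7 and C8-H8 are the two that break. Drawn out, the starting material `C[C:9]1=[CH:6][CH2:7][CH:2]=[C:1](c2ccco2)[CH2:8]1` is a six-membered carbon ring running C9, C6, C7, C2, C1, C8 and back to C9. Its two double bonds are C6-C9 and C1-C2. Its two methylene carbons are C7 and C8, and two ring atoms separate them each way round the ring: C6 and C9 on one side, C2 and C1 on the other. C7 carries H7 and a second hydrogen, and its ring neighbours are C6 and C2, each of which bears one hydrogen. C8 carries H8 and a second hydrogen, and its ring neighbours are C9 and C1, the two substituted carbons. C9 carries a methyl group. C1 carries a furan ring, joined through the furan carbon next to the oxygen. No bond of the methyl group or the furan ring changes in this step. No reagent appears in the drawing: the diene alone supplies H7 and H8, one from each methylene carbon. Around the ring, the four bonds drawn single in the diene, C7-C6, C7-C2, C9-C8 and C8-C1, gain double-bond character. The two drawn double, C6-C9 and C1-C2, lose double-bond character. New in the arene `C[c:9]1[cH:6][cH:7][cH:2][c:1](-c2ccco2)[cH:8]1` is the benzene ring, in which C7 and C8 each bear one hydrogen and C8 stands between the methyl carbon C9 and the furan-bearing C1. H7 and H8 are now bonded to each other in `[H][H]`.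

In this class one molecule passes through the saddle point; level, geometries and harmonic frequencies: B3LYP-D3(BJ)/def2-SVP; an ideal gas, 298.15 K, 1 atm; barriers count from the reactant at its lowest located minimum. From electronic to Gibbs free energy a barrier adds three changes: zero-point energy, thermal enthalpy, and entropy times minus the temperature. 48.1 kcal/mol in electronic energy, 43.5 kcal/mol in free energy: a correction of -4.6 kcal/mol. Four in five of 74 counted reactions of the class show a correction from -4.3 kcal/mol to -3.5 kcal/mol, median -4.0 kcal/mol; here it lies under that range. Among these reactions a correction of -4.0 kcal/mol brought the electronic barrier to the one in free energy, within a margin of 0.5 kcal/mol, in at least four cases in five. Here: 44.1 kcal/mol with the median correction, 43.5 kcal/mol by the calculation: 0.6 kcal/mol apart, outside the margin.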